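Begin with the rings, for each molecule here is two six-membered aromatic rings held together by one single bond. Look first at `C(C)C(N[C@@H]1CC[CH2:2][c:3]2[c:4](-[c:5]3[c:7](cc(Cl)c[cH:6]3)[F:1])[cH:8]ncc21)=O`, molecule A. You see a pyridine ring, with C8 bonded to the ring nitrogen, fused along one edge to a saturated six-membered ring, and that saturated ring carries a propanamide group through its nitrogen. C4 of the pyridine ring is bonded to C5 of a benzene ring, and a chlorine sits on the carbon opposite C5.

Now look at `[F:12][c:16]1ccc([cH:14][c:20]1-[c:19]1[cH:18]ccc[c:17]1[O:11]C(F)(F)F)-n1c(cc(n1)C(N)=O)C`, molecule B. Here both aromatic rings are benzene rings, joined through C20 and C19. The first carries a pyrazole ring, attached through a ring nitrogen, on the carbon bonded to C14, and that pyrazole bears a methyl group and a primary amide. A neural network potential named OrbMol v2 produced the structures and energies.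

What motion are you following? The step, each time, is a rotation around the bond between two aromatic rings, through the flat form.

Read the neighbours of each axis before anything else. Next to the axis of molecule A, C7 bears a fluorine, C6 bears a hydrogen, C3 belongs to a fused ring and C8 bears a hydrogen. Next to the axis of molecule B, C17 bears an ether oxygen, C18 bears a hydrogen, C16 bears a fluorine and C14 bears a hydrogen. Set side by side, the two axes share a fluorine and a pair of ring hydrogens, and they part over the remaining flank, a fused saturated ring in the one drawing and a trifluoromethoxy group in the other.

Follow molecule A first. In the first minimum the twist of one ring against the other of molecule A is about 65°, at the transition state 4°, in the second minimum about 70°. At the transition state C3 of molecule A faces C6 and C8 faces C7. Where C3 of molecule A passes C6, the nearest approach is H2···H6 at 1.82 Å, and where C8 of molecule A passes C7, H8···F1 closes to 1.93 Å at the transition state. The dihedral angle C3-C4-C5-C7 of molecule A measures 174° in the transition structure. In the first minimum C4-C5 of molecule A is 1.49 Å, at the transition state 1.51 Å, in the second minimum 1.49 Å. The angle C8-C4-C5 of molecule A reads 118° in the transition structure, against 119° in the first minimum and 119° in the second minimum.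

Now walk through molecule B in the same order. The twist about C20-C19 of molecule B goes from about 50° in the first minimum to 5° at the saddle point and to about 60° in the second minimum. At the saddle point C16 of molecule B faces C18 and C14 faces C17. Where C16 of molecule B passes C18, F12···H18 closes to 1.97 Å in the transition structure, and on the edge where C14 of molecule B faces C17, the closest contact at the saddle point is H14···O11 at 2.06 Å. At the transition state the torsion angle C16-C20-C19-C17 of molecule B comes to 174°. At the transition state C20-C19 of molecule B comes to 1.50 Å; it is 1.48 Å in the first minimum and 1.48 Å in the second minimum. In the first minimum the angle C14-C20-C19 of molecule B is 121°, at the transition state 123°, in the second minimum 122°.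

What does all this cost you? Numbers mean gas-phase electronic energy, counted from the first minimum. The first drawing asks a barrier of 14.3 kcal/mol for molecule A. Each barrier comes from one starting conformer only. End minus start of molecule A is 0.7 kcal/mol, too little to call one the lower. The other path carries a barrier of 8.1 kcal/mol for molecule B and a return barrier of molecule B of 7.1 kcal/mol. The end of molecule B lies 1.0 kcal/mol above the start. The potential imitates ωB97M-V with def2-TZVPD.

How do the two stand against each other? The barrier of molecule A is 6.2 kcal/mol higher than that of molecule B.

Keep both drawings in front of you as you read that figure, with the fused ring on one flank and the trifluoromethoxy group on the other. These are different molecules, so a gap in barrier need not come from the axis alone.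

You now hold one path for each drawing. One transition state was computed in each molecule, and more may exist.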